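The forecaster in this case could see the structures, the bonds that change, the level of theory and the medium; it could see no number from the calculation. The step under discussion is `CC[C:9]1=[CH:3][CH:4]=[CH:2]C1.FC(F)[CH:5]=[O:7]>>CC[C@:9]12C[C@H:2]([CH:4]=[CH:3]1)[O:7][C@@H:5]2C(F)F`. As drawn, from left to right, this step is a hetero-Diels-Alder reaction of a diene with a heterodienophile. Partner A is `CC[C:9]1=[CH:3][CH:4]=[CH:2]C1`, which bears C2, C3, C4 and C9, and partner B is `[O:7]=[CH:5]C(F)F`, which bears C5 and O7.

In the drawing, the five-membered ring of partner A has double bonds at C9-C3 and C4-C2, and an ethyl group sits on C9. Partner B is an aldehyde with a difluoromethyl group on C5. Two bonds form, C9-C5 and C2-O7. C9-C3 and C4-C2 drop to single bonds, C3-C4 rises to a double bond, and C5-O7 drops to a single bond. In the product, C9 has four carbon neighbours.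

From these structures the forecaster reasoned that the difluoromethyl group should lower the empty orbital of the aldehyde. It argued that the largest lobe of that orbital should lie on the carbonyl carbon, and that the oxygen would be poor at accepting a bond early. The forecaster concluded that C9-C5 should be the shorter of the two forming bonds at the saddle point. It reasoned as well that the ethyl group on C9 would stretch that bond somewhat. The forecaster inferred a distance for each forming bond from these arguments. The forecaster reasoned that a ring diene should be fast because its two termini would already be held in place. It judged that a fluorinated aldehyde would still be a mediocre dienophile. The forecaster inferred a barrier height from those two judgements. It concluded that the saddle point would be central, with both forming bonds partly developed and the shift of the double bonds in progress.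

The geometry comes first. The optimised structure has a C9-C5 distance of 1.99 Å at the transition state. The forecast of 2.05 Å for C9-C5 turned out 0.06 Å too long, which counts as a hit. For the other forming bond, the same structure has a C2-O7 distance of 2.07 Å. The forecast of 2.40 Å for C2-O7 turned out 0.33 Å too long. The two new bonds of the product stand at a C9-C5 distance of 1.57 Å at the product end of the path and a C2-O7 distance of 1.46 Å.

The bond orders are of Wiberg's kind, in the IAO basis and the charges are IAO charges, at B3LYP-D3(BJ)/def2-SVP. The forming bonds carry a C9-C5 bond order of 0.49 at the transition state and a C2-O7 bond order of 0.33. Around the carbon chain of the diene, the structure shows a C3-C4 bond order of 1.46, a C9-C3 bond order of 1.30 and a C4-C2 bond order of 1.41. The carbonyl link has a C5-O7 bond order of 1.41. Counted against the ends of the path, C9-C5 has made 51% of its change in bond order, and C2-O7 has made 36% of its change in bond order. The two forming bonds have made 43% of their change in bond order on average, with a synchronicity of 0.83 at the transition state. Now the place of the transition state on the path. The blind forecast that the transition state would be central holds: the saddle point is central. Along the path the bonds change in one stage. In the same structure, partner A has given up 0.30 e of charge at the transition state, and partner B has taken up 0.30 e of charge at the transition state.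

For the energies, unless something else is named, barriers are counted from the separated molecules and given in electronic energy, in the gas phase, at ωB97M-V/def2-TZVP//B3LYP-D3(BJ)/def2-SVP. Bending each molecule into its transition-state shape has a price in energy: the electronic distortion energy of partner A at B3LYP-D3(BJ)/def2-SVP in the gas phase, 22.2 kcal/mol, is larger than that of partner B, 15.7 kcal/mol. The calculation then has an electronic interaction energy of -29.5 kcal/mol between the two distorted partners at the transition state at B3LYP-D3(BJ)/def2-SVP in the gas phase. The step as a whole comes to a -18.6 kcal/mol reaction energy at ωB97M-V/def2-TZVP//B3LYP-D3(BJ)/def2-SVP in the gas phase, in electronic energy, between the separate, relaxed molecules of the two sides. A first figure for the climb is an 8.5 kcal/mol barrier at B3LYP-D3(BJ)/def2-SVP in the gas phase, in electronic energy, above the separated molecules. The calculation arrives at a 12.9 kcal/mol barrier at ωB97M-V/def2-TZVP//B3LYP-D3(BJ)/def2-SVP in the gas phase, in electronic energy, above the separated molecules. The blind forecast of 22.0 kcal/mol for the barrier in electronic energy above the separated molecules at ωB97M-V/def2-TZVP//B3LYP-D3(BJ)/def2-SVP in the gas phase turned out 9.1 kcal/mol too high.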